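Start with what the drawings show. The small partner, `[CH:4]#[N+:8][O-:2]`, is three heavy atoms in a row: C4 carries one hydrogen and is triply bonded to N8, N8 has the formal positive charge, and O2 at the other end has the formal negative charge. The other partner, `CCO[C:5]1=[CH:7]C(=O)CCC1`, is a six-membered carbon ring with one double bond, C5-C7. C5 bears the ethoxy group and a ring methylene. C7 bears a hydrogen and sits directly next to the ring carbonyl carbon.

The product, `CCO[C@:5]12CCCC(=O)[C@H:7]1[O:2][N:8]=[CH:4]2`, tells which ends meet. C4-C5 forms, and O2-C7 forms, so a new five-membered ring is fused onto the old six-membered one. In the drawings C4-N8 drops to a double bond and C5-C7 drops to a single bond. C5 ends up with four non-hydrogen neighbours: the ethoxy oxygen, C4, C7 and the ring methylene. C7 keeps its hydrogen and now holds O2 beside the carbonyl group. At the saddle point the reacting atoms C4, N8, O2, C7 and C5 make up a ring of five atoms.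

That leaves several questions open. How high is the barrier? Where on the path does the transition state lie? Do the two new bonds close as a pair, or does one go while the other waits?

Two conventions are needed to follow the path. For the energies, what follows is electronic energy at B3LYP-D3(BJ)/def2-SVP in the gas phase wherever nothing else is named, with each barrier counted from the complex of the two partners. For the bonding, the bond orders are of Wiberg's kind, in the IAO basis.

Look at the reactant end of the path, and there at the two gaps between the partners, carbon to carbon and oxygen to carbon. The computed path shows that at 5% of the stretch of the path in which the bonds change the electronic energy at B3LYP-D3(BJ)/def2-SVP in the gas phase is 23.2 kcal/mol above the complex of the two partners, with C4-C5 at 2.42 Å (bond order 0.09), O2-C7 at 2.54 Å (0.05).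

The next thing to ask about is the top of the profile. The calculation gives a 32.1 kcal/mol barrier in electronic energy above the complex of the two partners at B3LYP-D3(BJ)/def2-SVP in the gas phase. A single-point check on the same geometries yields a 33.6 kcal/mol barrier in electronic energy above the complex of the two partners at ωB97M-V/def2-TZVP//B3LYP-D3(BJ)/def2-SVP in the gas phase. As for the position of that top, the transition state comes at 34% of the stretch of the path in which the bonds change.

Now move on to the product end, where the same two contacts are worth a second look, along with the energy of the fused bicycle as it settles. In the calculation, at 98% of the stretch of the path in which the bonds change the electronic energy at B3LYP-D3(BJ)/def2-SVP in the gas phase is 1.8 kcal/mol below the complex of the two partners, with C4-C5 at 1.53 Å (bond order 0.95), O2-C7 at 1.63 Å (0.82).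

What remains is the question of sequence between the carbon-carbon and the oxygen-carbon bond. Along the path C4-C5 changes before O2-C7.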